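`O=[c:1]1[o:4][n:7][c:2](-[c:5]2ccc(-c3ccccc3F)nc2)[o:9]1`

Straight from the drawing, starting at the reacting atoms: C2 carries a pyridine ring, bound through the ring carbon C5, and C2 also holds O9 and N7. C5 stands meta to the pyridine nitrogen, and the ring position opposite C5 bears a phenyl ring with a fluorine on the carbon next to the ring junction. C1 is a carbonyl carbon with its own exocyclic oxygen, flanked by O4 and O9, and O4 is tied to N7.

The step as drawn: `O=[c:1]1[o:4][n:7][c:2](-[c:5]2ccc(-c3ccccc3F)nc2)[o:9]1>>O=[C:1]=[O:4].Fc1ccccc1-c1cc[c:5]([N:7]=[C:2]=[O:9])cn1`.

As drawn, from left to right, this step is a loss of carbon dioxide from a dioxazolone to an isocyanate (the Lossen type).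

The left side is one molecule, the dioxazolone `O=[c:1]1[o:4][n:7][c:2](-[c:5]2ccc(-c3ccccc3F)nc2)[o:9]1`. Its heterocycle is a five-membered ring of two carbons, two oxygens and one nitrogen. The right side is two molecules: carbon dioxide, `O=[C:1]=[O:4]`, and the isocyanate `[O:9]=[C:2]=[N:7][c:5]1ccc(-c2ccccc2F)nc1`. Carbon dioxide is built from C1, its exocyclic oxygen and O4. The isocyanate holds the chain C5, N7, C2, O9, with the pyridine ring at the C5 end.

One bond is new on the product side: C5-N7 forms. Three are gone: C5-C2 breaks, N7-O4 breaks and C1-O9 breaks. C5 passes from C2 to N7, which puts the pyridine ring on nitrogen in the product, where the dioxazolone has it on carbon. O4-C1 rises to a double bond in carbon dioxide, and C2-O9 rises to a double bond in the isocyanate.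

The geometries come from B3LYP-D3(BJ)/def2-SVP and stay the same at both levels; all energies are electronic energies in the gas phase; by reaction energy is meant the difference between the separate, relaxed molecules of the two sides. From M06-2X/def2-TZVP to ωB97M-V/def2-TZVP this step's reaction energy goes from -39.8 kcal/mol to -38.2 kcal/mol; the shift is +1.6 kcal/mol. In this class, with 256 steps counted, the median shift is +1.6 kcal/mol, with eight of ten between +1.4 kcal/mol and +1.9 kcal/mol; this step is among those counted and lies inside that span. On a further step of the class, the estimate of the reaction energy at ωB97M-V/def2-TZVP is the value at M06-2X/def2-TZVP plus 1.6 kcal/mol, with a margin of 0.3 kcal/mol, as far as that span reaches from the median; such a margin covers the move from one level to the other and says nothing of the error left at the second. Worked on this step, -39.8 kcal/mol plus 1.6 kcal/mol makes -38.2 kcal/mol: the value at ωB97M-V/def2-TZVP, to the tenth.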